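What happens in this step, and what margin do I keep on its barrier for a further step of its kind?

Let us take it from the drawing, looking at the groups on and next to the reacting atoms: `C[CH:6](O)[CH:8](N)[NH:7][CH3:2]>>N[CH-:8][NH+:7]=[CH2:2].C[CH2:6]O`. The steps classed with this one are steps that start from one molecule, taken from two public data sets and computed anew; they share one pattern of bonds with it: a carbon-hydrogen bond forms, a carbon-carbon bond breaks, a carbon-hydrogen bond breaks and a carbon-nitrogen single bond becomes a double bond. In the steps of one class the same bonds change and the same ones share an atom; the members have at most 10 non-hydrogen atoms.

The reactant `[CH3:2][NH:7][CH:8](N)[CH:6](C)O` is an open chain with no ring in it. C6 carries a hydroxyl group, a methyl group and one hydrogen. Its neighbour C8 carries an amino group, one hydrogen and N7. N7 is a secondary amine nitrogen with one hydrogen of its own, and its remaining substituent is the methyl carbon C2, which holds H2 among its three hydrogens. C2 and C6 are thus joined through N7 and C8.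

Now the changes, as the labels give them. C8-C6 breaks, and the one molecule becomes two. C2-H2 breaks as well, and C6-H2 forms: the hydrogen that C2 gives up is the one that C6 takes on. One product is ethanol, `C[CH2:6]O`, where the former H2 stands on C6 in the place of C8. The other is `[CH2:2]=[NH+:7][CH-:8]N`, and what is new in it is this: C2 bears two hydrogens and a double bond to N7, N7 bears a formal positive charge, and C8, with its amino group and one hydrogen, bears a formal negative charge.

Both barriers count from the minimum at the reactant end of the path, at B3LYP-D3(BJ)/def2-SVP, with geometries and harmonic frequencies of that level, as an ideal gas at 298.15 K and 1 atm; in this class one molecule passes through the saddle point. Three terms lead from the electronic barrier to the free energy of activation: zero-point energy, thermal enthalpy, and minus the temperature times the entropy, each as a change. -5.2 kcal/mol: that is the correction of this step, whose barrier is 68.6 kcal/mol in electronic energy and 63.4 kcal/mol in free energy. One molecule keeps its translation and nearly all its rotation: the entropy term alone comes to -0.4 kcal/mol. Over 69 counted steps of the class: a median correction of -6.3 kcal/mol, -7.3 kcal/mol to -4.1 kcal/mol for four in five; this step's correction lies inside that range. With 6.3 kcal/mol taken off, the electronic barrier met the barrier in free energy within 2.2 kcal/mol in at least four of five counted steps; the same serves for a further step of the class. Here: 68.6 kcal/mol less 6.3 kcal/mol leaves 62.3 kcal/mol, against 63.4 kcal/mol computed: 1.1 kcal/mol apart, inside the margin.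

How often such an estimate holds was counted on some computed cases of the class; for further cases it may hold less often.

This step's electronic barrier is better taken from ωB97M-V/def2-TZVP, which on the same geometries gives 77.4 kcal/mol.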